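How high is the barrier of this step, and how far does the number differ from one level of theory to the next?

Start with the drawing: `COC(=O)C[C:5](=[CH2:8])[CH2:1][Se@@:7](C)=[O:9]>>COC(=O)C[C:5]([CH2:8][O:9][Se:7]C)=[CH2:1]`. On the left, Se7 carries a methyl group and the oxygen O9, and it is bonded to the methylene carbon C1. C1 is joined to C5. C5 holds the terminal methylene C8 by a double bond, and it also bears a methylene that leads on to the ester group. On the right, O9 is bonded to C8, Se7 keeps O9 and its methyl group, and C1 is now the terminal methylene on C5. So C8-O9 forms and C1-Se7 breaks. C5-C1 rises to a double bond, C8-C5 drops to a single bond, and Se7-O9 drops to a single bond. The step drawn here, read from left to right, is a [2,3]-sigmatropic rearrangement of an allylic sulfoxide or selenoxide (the Mislow-Evans type).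

At the saddle point the reacting atoms form a ring of five atoms. The saddle point and the minima on both sides were optimised at B3LYP-D3(BJ)/def2-SVP, and each other level is a single point on those geometries. What does each of those levels do to the barrier? What is the barrier itself at each one? And what is the reaction energy?

Unless something else is named, an energy here is an electronic energy at B3LYP-D3(BJ)/def2-SVP in the gas phase and a barrier is counted from the reactant at its lowest located minimum.

Take the shifts one at a time. Going from B3LYP-D3(BJ)/def2-SVP to B3LYP/6-31G(d)//B3LYP-D3(BJ)/def2-SVP, in electronic energy in the gas phase, moves the barrier, counted from the reactant at its lowest located minimum, by 0.3 kcal/mol: the two values count as about the same. Next, going from B3LYP-D3(BJ)/def2-SVP to B3LYP-D3(BJ)/6-31G(d)//B3LYP-D3(BJ)/def2-SVP, in electronic energy in the gas phase, moves the barrier, counted from the reactant at its lowest located minimum, by 0.6 kcal/mol: the two values count as about the same. Then, going from B3LYP-D3(BJ)/def2-SVP to M06-2X/6-31G(d)//B3LYP-D3(BJ)/def2-SVP, in electronic energy in the gas phase, raises the barrier, counted from the reactant at its lowest located minimum, by 5.2 kcal/mol. Finally, going from B3LYP-D3(BJ)/def2-SVP to PBE0-D3(BJ)/def2-TZVP//B3LYP-D3(BJ)/def2-SVP, in electronic energy in the gas phase, raises the barrier, counted from the reactant at its lowest located minimum, by 5.1 kcal/mol.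

Now the barriers themselves, starting from the level of the geometry: the barrier in electronic energy above the reactant at its lowest located minimum in the gas phase, always with the saddle point and the minima on both sides as optimised at B3LYP-D3(BJ)/def2-SVP, comes to 10.0 kcal/mol at B3LYP-D3(BJ)/def2-SVP, 10.3 kcal/mol at B3LYP/6-31G(d), 9.4 kcal/mol at B3LYP-D3(BJ)/6-31G(d), 15.2 kcal/mol at M06-2X/6-31G(d) and 15.1 kcal/mol at PBE0-D3(BJ)/def2-TZVP.

The reaction energy comes in the same order of levels. For the step as drawn, the calculation has a -16.0 kcal/mol reaction energy at B3LYP-D3(BJ)/def2-SVP in the gas phase, in electronic energy, between the reactant and the product, each at its lowest located minimum. Beside it stands a -18.4 kcal/mol reaction energy at B3LYP/6-31G(d)//B3LYP-D3(BJ)/def2-SVP in the gas phase, in electronic energy, between the reactant and the product, each at its lowest located minimum. Then comes a -16.0 kcal/mol reaction energy at B3LYP-D3(BJ)/6-31G(d)//B3LYP-D3(BJ)/def2-SVP in the gas phase, in electronic energy, between the reactant and the product, each at its lowest located minimum. Next stands a -20.2 kcal/mol reaction energy at M06-2X/6-31G(d)//B3LYP-D3(BJ)/def2-SVP in the gas phase, in electronic energy, between the reactant and the product, each at its lowest located minimum. The series closes with a -9.8 kcal/mol reaction energy at PBE0-D3(BJ)/def2-TZVP//B3LYP-D3(BJ)/def2-SVP in the gas phase, in electronic energy, between the reactant and the product, each at its lowest located minimum.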